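Which bonds have to be made here, and which broken? Read them off the reaction as drawn: `FC(F)(F)[C:4]([CH:3]=[CH2:1])=[CH2:5].C[C:7](C)=[CH:9]C(=O)C(F)(F)F>>C[C:7]1(C)[CH2:1][CH:3]=[C:4](C(F)(F)F)[CH2:5][C@@H:9]1C(=O)C(F)(F)F`. C1-C7 and C5-C9 are the new bonds, and with them a six-membered ring closes in the product, holding C1, C3, C4, C5, C9 and C7. C1-C3, C4-C5 and C7-C9 each drop to a single bond, and C3-C4 rises to a double bond. The step drawn here, read from left to right, is a Diels-Alder reaction. Now look at what the atoms carry: the trifluoromethyl group stands on C4, two methyl groups on C7 and the trifluoroacetyl group on C9.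

Where does the geometry come from? The saddle point and the minima on both sides were optimised at B3LYP-D3(BJ)/def2-SVP in the gas phase. At the saddle point the reacting atoms form a ring of six atoms, and the shape is endo. Every other level you meet in this case is a single point on those geometries. That leaves two questions open for you. How high is the barrier at the geometry's own level, and what number does each other level give? And how far does each of those numbers stand from the first one?

Unless the sentence names something else, read every energy as electronic energy at B3LYP-D3(BJ)/def2-SVP in the gas phase and every barrier as measured from the separated molecules. Take the barrier now. In the calculation, with the saddle point and the minima on both sides kept as optimised at B3LYP-D3(BJ)/def2-SVP, the barrier in electronic energy above the separated molecules in the gas phase comes to 12.1 kcal/mol at B3LYP-D3(BJ)/def2-SVP, 11.8 kcal/mol at B3LYP-D3(BJ)/6-31G(d), 17.8 kcal/mol at B3LYP-D3(BJ)/def2-TZVP, 14.8 kcal/mol at M06-2X/6-31G(d), 19.5 kcal/mol at ωB97M-V/def2-TZVP and 16.4 kcal/mol at ωB97X-D/def2-SVP.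

Now the reaction energies, taken in the same order. Your starting figure is a reaction energy of -43.0 kcal/mol between the separate, relaxed molecules of the two sides, in electronic energy at B3LYP-D3(BJ)/def2-SVP in the gas phase. Beside it stands a reaction energy of -42.5 kcal/mol between the separate, relaxed molecules of the two sides, in electronic energy at B3LYP-D3(BJ)/6-31G(d)//B3LYP-D3(BJ)/def2-SVP in the gas phase. The next single point gives a reaction energy of -34.3 kcal/mol between the separate, relaxed molecules of the two sides, in electronic energy at B3LYP-D3(BJ)/def2-TZVP//B3LYP-D3(BJ)/def2-SVP in the gas phase. After that you have a reaction energy of -49.0 kcal/mol between the separate, relaxed molecules of the two sides, in electronic energy at M06-2X/6-31G(d)//B3LYP-D3(BJ)/def2-SVP in the gas phase. The last two entries are a reaction energy of -44.8 kcal/mol between the separate, relaxed molecules of the two sides, in electronic energy at ωB97M-V/def2-TZVP//B3LYP-D3(BJ)/def2-SVP in the gas phase and a reaction energy of -51.6 kcal/mol between the separate, relaxed molecules of the two sides, in electronic energy at ωB97X-D/def2-SVP//B3LYP-D3(BJ)/def2-SVP in the gas phase.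

Back to the barrier, then, and to the second question. What separates each single point from the geometry's own level? Go through them one at a time, in the same order as before. To begin with, going from B3LYP-D3(BJ)/def2-SVP to B3LYP-D3(BJ)/6-31G(d)//B3LYP-D3(BJ)/def2-SVP, in electronic energy in the gas phase, moves the barrier, counted from the separated molecules, by 0.3 kcal/mol: the two values count as about the same. Next on your list, going from B3LYP-D3(BJ)/def2-SVP to B3LYP-D3(BJ)/def2-TZVP//B3LYP-D3(BJ)/def2-SVP, in electronic energy in the gas phase, raises the barrier, counted from the separated molecules, by 5.7 kcal/mol. Third, going from B3LYP-D3(BJ)/def2-SVP to M06-2X/6-31G(d)//B3LYP-D3(BJ)/def2-SVP, in electronic energy in the gas phase, raises the barrier, counted from the separated molecules, by 2.7 kcal/mol. Fourth, going from B3LYP-D3(BJ)/def2-SVP to ωB97M-V/def2-TZVP//B3LYP-D3(BJ)/def2-SVP, in electronic energy in the gas phase, raises the barrier, counted from the separated molecules, by 7.4 kcal/mol. And to close the list, going from B3LYP-D3(BJ)/def2-SVP to ωB97X-D/def2-SVP//B3LYP-D3(BJ)/def2-SVP, in electronic energy in the gas phase, raises the barrier, counted from the separated molecules, by 4.3 kcal/mol.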